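The forecaster saw two drawn structures, the reactant `C[O:2][C@H:9](C)[NH:4][NH2:7]` and the product `C[O:2][NH:4][C@H:9](C)[NH2:7]`, along with the list of bonds that change. It saw no geometry, no energy and no bond order. What can be read from the drawings is this. C9 carries a methyl group, the methoxy oxygen O2 and the nitrogen N4, and N4 carries the amino nitrogen N7. In the product O2 sits on N4 and N7 sits on C9. The bonds C9-N7 and N4-O2 form, while C9-O2 and N4-N7 break. The two groups trade places across the link between C9 and N4, which stays as drawn on both sides.

How would such a swap look at its highest point? The forecaster pictured both migrating atoms bridging the same pair of atoms at once, in a tight four-centre arrangement. It reasoned that no ion is set free and no outside partner takes part. In the forecaster's view neither methyl group could help, since it expected no charged centre to develop. The lone pairs on O2 and N7 were thought to give only slight help in the bridging.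

Where on the path would the saddle point lie? The forecaster assumed that the two sides of the reaction would be close in energy. It concluded that the two migrations should be about equally advanced, so that the transition state would be central. The breaking C9-O2 bond and the forming C9-N7 bond were both expected to be stretched to about the same length.

How high would the barrier be? The forecaster argued that two sigma bonds would be weakened in one motion within a cramped ring, and it expected a very large barrier on that ground.

Now to the optimised structures, beginning with the geometry. The reacting atoms C9, N4, O2 and N7 form a ring of four atoms at the saddle point, and the path has a single stage. The oxygen starts with C9-O2 at 1.40 Å at the reactant end of the path. The saddle point has C9-O2 at 2.08 Å at the transition state. On this distance, the forecast of 1.95 Å for C9-O2 is 0.13 Å shorter than the calculated value and counts as a hit.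

The incoming nitrogen is the next thing to ask about. The computed structure places C9-N7 at 1.70 Å, on the way to C9-N7 at 1.44 Å at the product end of the path. The blind forecast of 2.05 Å for C9-N7 at the transition state is 0.35 Å longer than the calculated value. C9-O2 and C9-N7 thus differ more in length at the saddle point than the forecaster expected.

The other two bonds complete the ring. The calculation finds N4-N7 at 1.72 Å and N4-O2 at 2.13 Å.

How far has each bond come? A convention is needed here: bond orders are Wiberg bond orders in the IAO basis and charges are IAO charges, at B3LYP-D3(BJ)/def2-SVP. For the two bonds at carbon, C9-O2 stands at 78% of its change in bond order at the transition state, and C9-N7 stands at 58% of its change in bond order. For the two bonds at N4, N4-N7 stands at 36% of its change in bond order, and N4-O2 stands at 21% of its change in bond order. The oxygen carries O2 with a charge of -0.39 e at the reactant end of the path and O2 with a charge of -0.64 e at the transition state. Negative charge thus builds up on the oxygen, against the forecaster's expectation that no charged centre would develop. The measure of evenness among the four bonds is a synchronicity of 0.73 at the transition state. On average the four forming and breaking bonds stand at 48% of their change in bond order at the transition state. As to the place of the saddle point on the path, the blind forecast that the transition state would be central holds: the transition state is central.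

What remains is the energy. Throughout, energies are given in electronic energy at ωB97M-V/def2-TZVP//B3LYP-D3(BJ)/def2-SVP in the gas phase, unless something else is named, and a barrier is counted from the minimum at the reactant end of the path. The two ends of the path are separated by a reaction energy in electronic energy between the minima at the two ends of the path at ωB97M-V/def2-TZVP//B3LYP-D3(BJ)/def2-SVP in the gas phase that comes to 10.4 kcal/mol. At this level the two sides lie further apart in energy than the forecaster assumed. The climb to the four-membered saddle point comes out as a 91.7 kcal/mol barrier in electronic energy above the minimum at the reactant end of the path at ωB97M-V/def2-TZVP//B3LYP-D3(BJ)/def2-SVP in the gas phase. Set against this value, the blind forecast of 62.0 kcal/mol for the barrier in electronic energy above the minimum at the reactant end of the path at ωB97M-V/def2-TZVP//B3LYP-D3(BJ)/def2-SVP in the gas phase lies 29.7 kcal/mol under the calculated value.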